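Which bonds have to be made and broken in this reaction, `O=[N+]([O-])c1ccc([C@@H:3]([CH:5]=[CH2:1])[O:8][C:6]#[N:9])cc1>>O=[N+]([O-])c1ccc(/[CH:3]=[CH:5]/[CH2:1][N:9]=[C:6]=[O:8])cc1`? The step drawn here, read from left to right, is a [3,3]-sigmatropic rearrangement of an allylic cyanate or thiocyanate to an isocyanate or isothiocyanate. You need N9-C1 to form and O8-C3 to break, and those two are the only bonds drawn as wholly new or wholly lost.

What does the reactant hold? Start at C3, a stereocentre carrying one hydrogen and three other groups: a benzene ring, a vinyl group and O8. Look along the vinyl group and you meet C5, with one hydrogen, and then the methylene end C1, joined to C5 by a double bond. Now look along the other arm. O8 is joined to C6, the carbon of a cyano group, and a triple bond links C6 to N9. Where is the nitro group? It sits on the benzene ring, para to C3, with a formal plus charge on its nitrogen and a formal minus charge on one of its oxygens. Neither the ring nor the nitro group has a bond that changes.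

What becomes of the bonds in between? C5-C1 drops to a single bond and C3-C5 rises to a double bond. N9-C6 drops to a double bond and C6-O8 rises to a double bond. At the saddle point, the reacting atoms C1, C5, C3, O8, C6 and N9 form a ring of six atoms.

And what is new in the product? C1 now bears N9, and C6 is doubly bonded to both N9 and O8, which makes an isocyanate group. C3 now bears the benzene ring and one hydrogen, and it is no longer a stereocentre. The new double bond between C3 and C5 is drawn trans.

Geometries from B3LYP-D3(BJ)/def2-SVP; on them electronic energies in the gas phase, barriers from the reactant at its lowest located minimum. This step's barrier reads 10.2 kcal/mol at B3LYP-D3(BJ)/def2-SVP and 7.8 kcal/mol at B3LYP-D3(BJ)/def2-TZVP, a move by -2.4 kcal/mol. For that change the class's median is -2.1 kcal/mol over 165 steps computed alike; eight of ten lie between -2.6 kcal/mol and -0.8 kcal/mol; this step lies inside that span. In eight of ten or more of these steps the class's median, added to the barrier at B3LYP-D3(BJ)/def2-SVP, gave the barrier at B3LYP-D3(BJ)/def2-TZVP to within 1.3 kcal/mol: on a next step of the class computed alike allow for that much. Held against this step: the sum, 8.1 kcal/mol, lies 0.3 kcal/mol from the barrier at B3LYP-D3(BJ)/def2-TZVP, 7.8 kcal/mol: inside the allowance.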